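Question: how do the two molecules in `O=C[C:7]#[N+:8][S-:4].CC[C:9](C=O)=[CH2:5]>>CC[C@:9]1(C=O)[S:4][N:8]=[C:7](C=O)[CH2:5]1` join, bond by bond, and how high is the barrier on the way?

Answer: start from the groups on the reacting atoms. The sulfur-bearing molecule is a short chain. C7 carries a formyl group, N8 sits between C7 and S4 with the formal positive charge, and S4 is the terminal atom with the formal negative charge. C7-N8 is drawn as a triple bond. In the other molecule, C5 is a methylene end with two hydrogens, and C9 carries both a formyl group and an ethyl group. C5 and C9 are joined by a drawn double bond.

Comparing the two sides of the drawing gives the bond changes. C7-C5 forms and S4-C9 forms, so a ring closes. C5-C9 drops to a single bond, and C7-N8 is drawn as a double bond on the right. The drawn product holds a five-membered ring. Read around that ring from S4, the atoms are N8, C7, C5, C9 and then S4 again. C7 keeps its formyl group, while C9 keeps its formyl and ethyl groups and gains S4 as a new neighbour.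

The step drawn here, read from left to right, is a 1,3-dipolar cycloaddition of a nitrile sulfide to an alkene.

The path can now be followed from the reactant end. What follows is electronic energy at B3LYP-D3(BJ)/def2-SVP in the gas phase wherever nothing else is named, with each barrier counted from the complex of the two partners. Bond orders are Wiberg bond orders in the IAO basis. The two bonds to look at are C7-C5 and S4-C9. 1% into the stretch of the path in which the bonds change, the electronic energy at B3LYP-D3(BJ)/def2-SVP in the gas phase stands at 4.1 kcal/mol above the complex of the two partners; C7-C5 is 2.61 Å long (bond order 0.07), S4-C9 is 3.24 Å long (0.04).

Where does the transition state lie? The transition state comes at 18% of the stretch of the path in which the bonds change. Judged by how far the bond changes have come, the transition state is early. That saddle point carries a barrier of 5.5 kcal/mol in electronic energy above the complex of the two partners at B3LYP-D3(BJ)/def2-SVP in the gas phase. Beside it stands a barrier of 9.4 kcal/mol in electronic energy above the complex of the two partners at ωB97M-V/def2-TZVP//B3LYP-D3(BJ)/def2-SVP in the gas phase.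

Do C7-C5 and S4-C9 change together or one after the other? Along the path C7-C5 changes before S4-C9. At what point does each of the two reach the middle of its change? C7-C5 reaches half of its change at 32% of the stretch of the path in which the bonds change, and S4-C9 reaches half of its change at 55% of that stretch. The path has a single stage.

Further along the path, S4 and C9 are the atoms to watch, with C7 and C5 beside them. 75% into the stretch of the path in which the bonds change, the electronic energy at B3LYP-D3(BJ)/def2-SVP in the gas phase stands at 22.5 kcal/mol below the complex of the two partners; C7-C5 is 1.54 Å long (bond order 0.94), S4-C9 is 2.46 Å long (0.61). The point at 75% of that stretch is not the path's end: its energy stands 18.7 kcal/mol above the minimum at the product end of the path. The step as a whole has a reaction energy in electronic energy between the minima at the two ends of the path at B3LYP-D3(BJ)/def2-SVP in the gas phase that comes to -41.2 kcal/mol. B3LYP-D3(BJ)/def2-SVP puts this step's reaction energy too high: on the same geometries ωB97M-V/def2-TZVP gives -51.9 kcal/mol.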